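`[H]/[N:4]=[C:9](\N)[C:3]1(N)O[CH:2]1C.[H][H]`

Notes to self on the paired ring-opening additions. The ring of reacting atoms has six members: C2, C3, C9, N4, Ha, Hb. Read it off the methyl member, `[H]/[N:4]=[C:9](\N)[C:3]1(N)O[CH:2]1C.[H][H]>>C[CH2:2]O[C:3](N)=[C:9](N)[NH2:4]`. In the reactant `[H]/[N:4]=[C:9](\N)[C:3]1(N)O[CH:2]1C`, C2 and C3 sit with an oxygen in a three-membered ring, C3 carries the amidine carbon C9, and C9 is double-bonded to N4. The other reactant is `[H][H]`. Between reactant and product pictures, C2-Hb forms, N4-Ha forms, Ha-Hb breaks and C2-C3 breaks. In the drawn structures C9-N4 drops to a single bond and C3-C9 rises to a double bond. The product is one open-chain molecule, `CCOC(N)=C(N)N`.

The hydrogen member is the same reaction, `[H]/[N:4]=[C:9](\N)[C:3]1(N)O[CH2:2]1.[H][H]>>N[C:9]([NH2:4])=[C:3](N)O[CH3:2]`, giving `[CH3:2]O[C:3](N)=[C:9](N)[NH2:4]`. The one change is the group on C2: methyl in one, hydrogen in the other. C2 is itself a reacting atom; two of the four forming and breaking bonds involve it.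

Questions to keep open. What does the group on C2 do to the barrier? How far have the two bonds at C2 come at each saddle point? What charge sits on C2 there? Where does each step finish in energy?

Conventions: energies are given in electronic energy at B3LYP-D3/TZVP in the gas phase, unless something else is named, and a barrier is counted from the separate reactants, each as the data set optimised it on its own. The energies are the RGD1 data set's own, at B3LYP-D3/TZVP; the set assigned each saddle point to its reaction with a trained classifier and reports no path followed from any of them at a DFT level; bond orders and charges are ours, at B3LYP-D3(BJ)/def2-SVP on the data set's geometries. For the barrier the calculation gives this result: from the hydrogen member to the methyl member the barrier in electronic energy at B3LYP-D3/TZVP in the gas phase (above the separate reactants, each as the data set optimised it on its own) goes up by 1.2 kcal/mol, from 64.6 kcal/mol to 65.8 kcal/mol.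

Now the two saddle points, one picture each. For what follows, the bond orders are of Wiberg's kind, in the IAO basis and the charges are IAO charges, at B3LYP-D3(BJ)/def2-SVP on the data set's geometries. The group stands on C2. The bond to ask about next is C2-C3, set against each of the other three. For the methyl member: C2-C3 is further along than C2-Hb at the transition state of the methyl member, and C2-C3 is further along than N4-Ha at the transition state of the methyl member. Against the bond of the small reactant, C2-C3 is further along than Ha-Hb at the transition state of the methyl member. For the two new bonds to hydrogen, N4-Ha and C2-Hb are about equally far along at the transition state of the methyl member.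

Same questions for the hydrogen member: at the transition state of the hydrogen member, C2-Hb is less advanced than C2-C3, and at the transition state of the hydrogen member, N4-Ha is less advanced than C2-C3. Then C2-C3 is further along than Ha-Hb at the transition state of the hydrogen member. And for its two new bonds, at the transition state of the hydrogen member, N4-Ha and C2-Hb are about equally far along.

What about the charge on the substituted carbon? The calculation finds that the charge on C2 at the transition state of the methyl member, 0.04 e, is more positive than that at the transition state of the hydrogen member, -0.13 e. For the other quantities at the saddle points, the two members are about the same in the mean share of their change in bond order that the four forming and breaking bonds have made, the charge on Hb, the charge on Ha, the charge on N4, the charge on C3 and the synchronicity, all at the transition state.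

Finally the product side, where the calculation finds that the reaction energy in electronic energy at B3LYP-D3/TZVP in the gas phase (between the molecules of the two sides, each as the data set optimised it on its own) for the methyl member, -25.1 kcal/mol, is higher than that for the hydrogen member, -26.5 kcal/mol.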